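How high is the barrier for opening this four-membered ring, and how much does that figure shift from one calculation to another?

Let us begin with what the drawing tells us. The reactant is `CO[C@H:4]1[C:5](=O)[CH:8]=[C:7]1c1ccc(C)cc1`, and it holds a four-membered ring. Going round that ring you meet C4, C5, C8 and C7, and then C4 again. C4 carries a methoxy group and one hydrogen, and it is a stereocentre as drawn. Its neighbour C5 is the carbonyl carbon, with its oxygen and no hydrogen. C8 carries one hydrogen and is joined to C7 by the ring's double bond. C7 carries the para-tolyl group and is bonded to C4 as well, so the methoxy group and the para-tolyl group stand on neighbouring ring atoms.

Now set the product beside it: `CO/[CH:4]=[C:7](/c1ccc(C)cc1)[CH:8]=[C:5]=O`. All the atoms are still there, so this is an isomerisation: nothing comes in and nothing leaves. The ring has gone, and the carbons now run as an open chain from C4 through C7 and C8 to C5. Lay that chain over the ring and you can see which link is missing: the bond between C5 and C4. That is the one bond that has to break, and no new bond forms between atoms that were apart. The bonds that remain must change their order to make up for it. C5 keeps its oxygen and ends as the middle carbon of a ketene, with a double bond on either side. C4 is a stereocentre no longer, and in the drawn product the methoxy group and C8 stand cis to each other.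

The drawing settles which bonds change; the height of the pass between ring and chain takes a calculation.

No structure was relaxed in a solvent: each number there rests on single points at the gas-phase geometries and is set against the gas phase; energies are electronic, at B3LYP-D3(BJ)/def2-SVP, the barrier counted from the minimum at the reactant end of the path; 0.5 kcal/mol or less counts as about the same. For this ring opening the calculation finds a barrier of 33.4 kcal/mol in the gas phase. The conductor-like model raises the barrier by 1.2 kcal/mol in acetonitrile and raises it by 0.7 kcal/mol in toluene. SMD raises the barrier by 1.5 kcal/mol in acetonitrile and raises it by 1.1 kcal/mol in toluene. Which of the two continuum models is used, the conductor-like one or SMD, moves the barrier by no more than 0.5 kcal/mol for either solvent. The saddle point links the closed ring of the reactant to the open chain of the product. The charges are IAO charges. The labelled atoms are, as drawn, C4 with its methoxy group, the carbonyl carbon C5, C7 with its para-tolyl group and C8 with its hydrogen; at them C5-C4 breaks, C7-C4 rises to a double bond, C8-C7 drops to a single bond and C5-C8 rises to a double bond. Signs aside, the labelled atoms bear about as much charge at the transition state as at the reactant end of the path. Of every 100 steps computed alike whose labelled atoms bear about as much charge, signs aside, at the transition state, acetonitrile in the conductor-like model lowers the barrier in 51, leaves it about the same in 33 and raises it in 16: this step is one of the 16 with the higher barrier; in SMD acetonitrile raises this step's barrier.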